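`Clc1ccc([N:9]=[N+:2]=[N-:7])cc1.O=[N+]([O-])[CH:6]=[CH2:3]`

In the azide the three nitrogen atoms form a chain. N9 carries the benzene ring, which holds a chlorine atom in the para position; N2 stands in the middle with a formal positive charge; N7 at the open end bears a formal negative charge and no further group. In the alkene the two carbon atoms C6 and C3 are joined by a double bond. C6 carries the nitro group and one hydrogen atom, and C3 is a methylene end with two hydrogen atoms.

The reaction as drawn is `Clc1ccc([N:9]=[N+:2]=[N-:7])cc1.O=[N+]([O-])[CH:6]=[CH2:3]>>O=[N+]([O-])[C@@H:6]1[N:9](c2ccc(Cl)cc2)[N:2]=[N:7][CH2:3]1`. As drawn, from left to right, this step is a 1,3-dipolar cycloaddition of an azide to an alkene. Two bonds form, N9-C6 and N7-C3, so the ring-bearing nitrogen meets the carbon with the nitro group, and the open end of the chain meets the methylene end. The drawn product holds a five-membered ring of three nitrogen atoms and two carbon atoms. In it, N9-N2 drops to a single bond and C6-C3 drops to a single bond, while N2 and N7 are joined by a double bond on both sides of the arrow. The nitro group stays on C6, the aromatic ring stays on N9, and C6 now has four different neighbours, which makes it a stereocentre in the drawing. Every atom of both partners stands in the product.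

Now to the path itself. Here the level is B3LYP-D3(BJ)/def2-SVP in the gas phase, energies are told in electronic energy and a barrier is measured from the complex of the two partners, save where something else is named. The bond orders are of Wiberg's kind, in the IAO basis. The pair to read along the path is N9-C6 and N7-C3. Once 2% of the stretch of the path in which the bonds change lies behind, the electronic energy at B3LYP-D3(BJ)/def2-SVP in the gas phase has come to 6.0 kcal/mol above the complex of the two partners; N9-C6 measures 2.53 Å (bond order 0.05), N7-C3 measures 2.57 Å (0.06).

Where on the way does the transition state lie? The transition state lies at 47% of the stretch of the path in which the bonds change. How high does it stand? The calculation gives a 17.1 kcal/mol barrier in electronic energy above the complex of the two partners at B3LYP-D3(BJ)/def2-SVP in the gas phase, beside a 21.9 kcal/mol barrier in electronic energy above the complex of the two partners at ωB97M-V/def2-TZVP//B3LYP-D3(BJ)/def2-SVP in the gas phase. How far have the forming bonds come in bond order at that saddle point? At the transition state the two forming bonds stand, on average, at 38% of their change in bond order; under 40% counts as early and over 60% as late, so it is early; the per cent of the stretch measures something else, the place on the way. The path has a single stage.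

The same two bonds, N9-C6 and N7-C3, are the ones to read once more. Once 97% of the stretch of the path in which the bonds change lies behind, the electronic energy at B3LYP-D3(BJ)/def2-SVP in the gas phase has come to 12.4 kcal/mol below the complex of the two partners; N9-C6 measures 1.59 Å (bond order 0.91), N7-C3 measures 1.51 Å (0.97). From the point at 97% of that stretch the energy has 10.1 kcal/mol yet to fall to the minimum at the product end of the path. The step has a reaction energy that comes to -22.5 kcal/mol in electronic energy between the minima at the two ends of the path at B3LYP-D3(BJ)/def2-SVP in the gas phase.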